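This case opens at the reactant end of the path, where every bond still stands as on the left of the scheme: `CC(=O)[CH:2]=[N+:3]=[N-:1].C[C:6](C1OCCO1)=[CH2:7]>>CC(=O)[C@@H:2]1[N:3]=[N:1][C@@:6](C)(C2OCCO2)[CH2:7]1`. The step drawn here, read from left to right, is a 1,3-dipolar cycloaddition of a diazo compound to an alkene.

The left-hand side holds two partners. In the diazo compound, C2 carries one hydrogen and an acetyl group, and it is joined by a double bond to N3, which is joined by a double bond to the terminal N1; N3 bears the formal positive charge and N1 the formal negative charge. In the alkene, C6 and C7 share a double bond. C7 is a methylene end, and C6 bears a methyl group and a cyclic acetal. That acetal is a five-membered ring with two oxygen atoms, and none of its bonds changes in the drawing.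

Reading across the arrow, two bonds form, C2-C7 and N1-C6. C2-N3 drops to a single bond, and C7-C6 drops to a single bond as well. On the right, C2, N3, N1, C6 and C7 stand in one ring, N3 and N1 are joined by a double bond, and the formal charges are gone. C6 now holds the methyl group, the acetal, N1 and C7, and the drawing fixes the configuration at C2 and at C6.

What the drawing leaves open is how the energy runs along this path. Two conventions apply from here on. The level is B3LYP-D3(BJ)/def2-SVP in the gas phase, the energies are given in electronic energy and a barrier is counted from the complex of the two partners, unless something else is named. Charges are IAO charges and bond orders are Wiberg bond orders in the IAO basis.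

The atoms to look at are C2 and C7 on one side of the forming ring, and N1 and C6 on the other. 23% into the stretch of the path in which the bonds change, the electronic energy at B3LYP-D3(BJ)/def2-SVP in the gas phase stands at 17.5 kcal/mol above the complex of the two partners; C2-C7 is 2.38 Å long (bond order 0.18), N1-C6 is 2.38 Å long (0.15).

Where on the path does the transition state lie? 38% of the stretch of the path in which the bonds change lies before the transition state.

How high does it stand? The calculation gives a 20.0 kcal/mol barrier in electronic energy above the complex of the two partners at B3LYP-D3(BJ)/def2-SVP in the gas phase. Beside it stands a 22.1 kcal/mol barrier in electronic energy above the complex of the two partners at ωB97M-V/def2-TZVP//B3LYP-D3(BJ)/def2-SVP in the gas phase.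

And how far have the forming bonds changed at that saddle point? The two forming bonds have made 34% of their change in bond order at the transition state, on average: by that measure (under 40% early, over 60% late) it is early; where it lies on the way, in per cent of the stretch, is another measure. The path has a single stage.

The two labels to read again, beyond the saddle point, are C2-C7 and N1-C6. 75% into the stretch of the path in which the bonds change, the electronic energy at B3LYP-D3(BJ)/def2-SVP in the gas phase stands at 0.4 kcal/mol below the complex of the two partners; C2-C7 is 1.73 Å long (bond order 0.87), N1-C6 is 1.90 Å long (0.71). The path goes on beyond the point at 75% of that stretch: the energy there is still 24.0 kcal/mol above the minimum at the product end of the path. The step comes out with a reaction energy of -24.4 kcal/mol in electronic energy between the minima at the two ends of the path at B3LYP-D3(BJ)/def2-SVP in the gas phase. With the geometries unchanged, a better level, ωB97M-V/def2-TZVP, gives this step a reaction energy of -31.7 kcal/mol.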